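`Cl[C:1]#[N+:2][O-:9].CC/[CH:4]=[CH:8]/[N+](=O)[O-]`

The ring in which the bonds change has five atoms: C1, N2 and O9 from one molecule, C4 and C8 from the other.

The first molecule, `Cl[C:1]#[N+:2][O-:9]`, is small. It has a chlorine on C1, a triple bond from C1 to N2, and O9 on N2. As drawn, N2 carries a formal plus charge and O9 a formal minus charge.

The second molecule, `CC/[CH:4]=[CH:8]/[N+](=O)[O-]`, is a four-carbon chain with a nitro group on its end carbon. Its double bond joins C4 and C8. C4 bears an ethyl group and one hydrogen, and C8 bears the nitro group and one hydrogen. The ethyl and nitro groups stand on opposite sides of that double bond as drawn.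

The whole change is drawn as one step: `Cl[C:1]#[N+:2][O-:9].CC/[CH:4]=[CH:8]/[N+](=O)[O-]>>CC[C@@H:4]1[C:1](Cl)=[N:2][O:9][C@H:8]1[N+](=O)[O-]`. C1-C4 forms as a new bond, and O9-C8 forms as a new bond, which closes the ring. In the same step C1-N2 drops to a double bond and C4-C8 drops to a single bond. The link between N2 and O9 is drawn single on both sides of the arrow, and the formal charges on those two atoms are gone in the product.

The product, `CC[C@@H:4]1[C:1](Cl)=[N:2][O:9][C@H:8]1[N+](=O)[O-]`, is an isoxazoline, a five-membered ring of three carbons, one nitrogen and one oxygen. Going round it from the oxygen, the order is O9, N2, C1, C4, C8 and back to O9. The chlorine stays on C1, which now carries the double bond to N2. The ethyl group stays on C4, now a ring carbon next to C1. The nitro group stays on C8, which is now also bonded to the ring oxygen O9, and it is drawn the same on both sides. C4 and C8 are stereocentres in the product, each still with its one hydrogen.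

40 reactions that we have computed ourselves make up a card of this reaction's class: each, as drawn, a 1,3-dipolar cycloaddition of a nitrile oxide to an alkene, each with a path that joins its two ends; all of them pair a nitrile oxide with an (E)-1,2-disubstituted alkene, come from parent structures in which the group on the nitrile oxide's carbon and the (E) group on the beta carbon of the nitroalkene are varied, and have 10 to 12 non-hydrogen atoms in all. The level is ωB97M-V/def2-TZVP//B3LYP-D3(BJ)/def2-SVP in the gas phase, the energies are electronic, and a barrier counts from the separated molecules. From 8.7 kcal/mol to 15.9 kcal/mol run the middle eight tenths of the card's barriers; the median of all is 12.3 kcal/mol. With each member left out in turn, the median of the others misses its barrier by 3.2 kcal/mol on the mean and comes within two kcal/mol for 22% of them. The card's estimate for this reaction, made without it, comes to 12.8 kcal/mol. Calculated, the barrier is 9.1 kcal/mol. Against the card's middle eight tenths this barrier lies inside the span. At 3.7 kcal/mol too high, the estimate's miss is about as large as the card's mean error of 3.2 kcal/mol. At the saddle point, for C1-C4 the card's middle eight tenths run from 2.09 Å to 2.25 Å, the card's estimate is 2.19 Å, the calculated length 2.21 Å; for O9-C8 the card's middle eight tenths run from 2.24 Å to 2.38 Å, the card's estimate is 2.31 Å, the calculated length 2.40 Å. By how far its bonds have changed, this is an early transition state.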